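What the forecaster could see was the drawing, the bonds that change, the level, the medium and what was asked. It could see no number of the calculation. The drawing is this: `C[S:4][O:1][C@@H:6](Cc1ccccc1)[C:3]#[CH:5]>>C[S@@:4]([CH:5]=[C:3]=[CH:6]Cc1ccccc1)=[O:1]`.

On the left, O1 links S4 to C6. S4 also bears a methyl group, and C6 bears a benzyl group and an alkyne whose far end is C5. On the right, S4 bears the methyl group, O1 and C5, while C5, C3 and C6 make up an allene. The bond C5-S4 forms and the bond C6-O1 breaks.

The step drawn here, read from left to right, is a [2,3]-sigmatropic rearrangement of a propargylic sulfenate to an allenyl sulfoxide.

What might a reader of the drawing make of this? The forecaster reasoned that gaining a sulfinyl group would give up a good deal of energy. It concluded that the transition state should be early. It expected the carbon-oxygen bond to be only moderately stretched at that point. It expected the new carbon-sulfur bond to be still long. The forecaster reasoned that the benzyl group on C6 would ease the loosening of the carbon-oxygen bond a little. It judged that sulfur would reach the open alkyne end C5 freely. It expected a barrier in keeping with a thermal shift that runs readily near ambient conditions.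

Does the path pass over one saddle point or more? The path has a single stage, and its transition state has a single imaginary frequency of 305i cm-1. At that transition state S4, O1, C6, C3 and C5 form a ring of five atoms. Which motion does the mode carry? C5-S4 makes up 36% of the stretching of the two forming and breaking bonds in the imaginary mode, and C6-O1 makes up 64% of the stretching of the two forming and breaking bonds in the imaginary mode.

How long is the forming bond C5-S4 at the saddle point? The path closes with a C5-S4 distance of 1.84 Å at the product end of the path, and its saddle point has a C5-S4 distance of 2.37 Å at the transition state. The forecast of 2.40 Å for C5-S4 turned out 0.03 Å too long, which counts as a hit.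

And the breaking bond C6-O1? The path opens with a C6-O1 distance of 1.43 Å at the reactant end of the path, and the optimised saddle point has a C6-O1 distance of 1.89 Å at the transition state. As to this second distance, the forecast of 1.95 Å for C6-O1 turned out 0.06 Å too long, which counts as a hit.

The next question concerns the electrons on the two atoms that stay joined. By bond order is meant the Wiberg bond order in the IAO basis, by charge the IAO charge, at B3LYP-D3(BJ)/def2-SVP. For the sulfur, the calculation sets 0.34 e on S4 at the reactant end of the path beside 0.66 e on S4 at the transition state. For the oxygen, it sets -0.51 e on O1 at the reactant end of the path beside -0.66 e on O1 at the transition state.

How far have the bonds come at the saddle point? The transition state carries a C5-S4 bond order of 0.36 and a C6-O1 bond order of 0.47. Around the ring stand a C3-C6 bond order of 1.36, an O1-S4 bond order of 1.11 and a C5-C3 bond order of 2.42. C5-S4 stands at 43% of its change in bond order, and C6-O1 stands at 51% of its change in bond order. On average the two forming and breaking bonds stand at 47% of their change in bond order, and the same structure has a synchronicity of 0.92 at the transition state. The blind forecast that the transition state would be early does not hold: the transition state is central.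

That leaves the energies: where do the two ends of the path lie, and how high is the pass between them? Unless something else is named, an energy here is an electronic energy at M06-2X/def2-TZVP on geometries from B3LYP-D3(BJ)/def2-SVP in the gas phase and a barrier is counted from the reactant at its lowest located minimum. For the step as a whole, the calculation puts a reaction energy that comes to -0.5 kcal/mol between the reactant and the product, each at its lowest located minimum, in electronic energy at M06-2X/def2-TZVP//B3LYP-D3(BJ)/def2-SVP in the gas phase. The climb itself is a barrier that comes to 25.0 kcal/mol above the reactant at its lowest located minimum, in electronic energy at M06-2X/def2-TZVP//B3LYP-D3(BJ)/def2-SVP in the gas phase. The blind forecast of 22.0 kcal/mol for the barrier in electronic energy above the reactant at its lowest located minimum at M06-2X/def2-TZVP//B3LYP-D3(BJ)/def2-SVP in the gas phase turned out 3.0 kcal/mol too low.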